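`C=C/[CH:9]=[N+:5](\C)[CH2-:2].N#CC[CH:4]=[CH2:8]>>C=C[C@@H:9]1[N:5](C)[CH2:2][CH2:8][C@H:4]1CC#N`

`C=C/[CH:9]=[N+:5](\C)[CH2-:2].C[Se][CH:4]=[CH2:8]>>C=C[C@@H:9]1[N:5](C)[CH2:2][CH2:8][C@H:4]1[Se]C`

The pair shown is made of two reactions of a single class: from left to right as drawn, a 1,3-dipolar cycloaddition of an azomethine ylide to an alkene each time.

Common to the cyanomethyl member and the methylseleno member: the same azomethine ylide on the left-hand side, with C2 a methylene end carrying the formal negative charge, N5 carrying the formal positive charge and a methyl group, and C9 doubly bonded to N5 and carrying a vinyl group. Its partner in each case has a double bond between C4 and the terminal carbon C8. Each left-hand side is two molecules; each right-hand side is one. For both members, C9-C4 forms and C2-C8 forms, closing a ring of five atoms: N5, C2, C8, C4, C9. C9-N5 drops to a single bond, and C4-C8 drops to a single bond. The formal charges on N5 and C2 are gone on the right-hand side. The one changed group stands directly on C4, an atom whose bonds change: an alkene carbon on the left-hand side, a ring carbon bonded to C9 on the right-hand side. In the cyanomethyl member, a methylene carbon is attached to C4 and bears the cyano group. In the methylseleno member, selenium is attached to C4 and bears a methyl group.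

Both reaction energies are defined alike: the difference between the separate, relaxed molecules of the two sides, with the left-hand side subtracted; gas phase and electronic energy are common to the four reaction energies; a difference of 1.0 kcal/mol or less is too close to call; above that, the lower reaction energy is the more negative or less positive one; at neither level is a structure relaxed again: reactants and products stand as optimised at B3LYP-D3(BJ)/def2-SVP.

The reaction energies at M06-2X/def2-TZVP are -66.5 kcal/mol (the cyanomethyl member) and -63.4 kcal/mol (the methylseleno member); the two differ by 3.1 kcal/mol, with the cyanomethyl member the lower.

For the reaction energy at ωB97M-V/def2-TZVP the calculation returns -72.2 kcal/mol for the cyanomethyl member and -69.6 kcal/mol for the methylseleno member; the difference comes to 2.6 kcal/mol, and the lower value belongs to the cyanomethyl member.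

The difference, the methylseleno member's reaction energy less the cyanomethyl member's, is itself a reaction energy: that of a formal exchange, the methylseleno member's reaction run forwards and the cyanomethyl member's run backwards.

From M06-2X/def2-TZVP to ωB97M-V/def2-TZVP, -5.7 kcal/mol is the shift of the cyanomethyl member's reaction energy and -6.2 kcal/mol that of the methylseleno member's; the difference was +3.1 kcal/mol and becomes +2.6 kcal/mol: a change of 0.5 kcal/mol.

The count for this class covers 381 pairs built from 354 reactions: signs aside, the median is 4.5 kcal/mol for a reaction energy's shift and 0.3 kcal/mol for a difference's change, and 0.7 kcal/mol bounds the change in eight pairs out of ten; a lower member can be named at M06-2X/def2-TZVP in 293 pairs: at ωB97M-V/def2-TZVP the same member is lower in 272, the other in none, and the call is too close in 21; that count includes this pair.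

For a pair of the class that was not counted, the difference at ωB97M-V/def2-TZVP can be put equal to the one at M06-2X/def2-TZVP, a rule that is off by 0.7 kcal/mol or less eight times out of ten; of the 293 ranked pairs the ranking survives in 272; one reaction energy alone shifts by 4.5 kcal/mol in the median, at least double the 0.3 kcal/mol of a difference; what is measured is the change of level, not the error of either level.

This pair: a change of 0.5 kcal/mol in the difference, within the 0.7 kcal/mol that covers eight pairs in ten; and the cyanomethyl member keeps the lower reaction energy from M06-2X/def2-TZVP to ωB97M-V/def2-TZVP.

How often such an estimate holds was counted on some computed cases of the class; for further cases it may hold less often.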